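Two double bonds and a four-membered ring to close: the forecaster thought at once of a thermal closure that should be unfavourable if both bonds formed evenly. I write the pieces down before I go on. The alkene partner is `C[C:6](N)=[C:3](C)C`. The carbonyl partner is `C[C:9](N)=[O:4]`. The product is `C[C:9]1(N)[O:4][C:6](C)(N)[C:3]1(C)C`, a ring of three carbons and one oxygen.

I read the bookkeeping off the drawings. C9-C3 forms. O4-C6 forms. C6-C3 drops to a single bond. C9-O4 drops to a single bond. C6 carries an amino group and a methyl group. C3 carries two methyl groups. C9 carries an amino group and a methyl group.

Now the forecaster's chain of thought. The forecaster reasoned that C3 would act as the nucleophilic carbon and attack C9. It reasoned that C6 would become iminium-like under the support of its amino group and would collect O4 as a developing alkoxide. The forecaster therefore expected the carbon-carbon bond to be almost made at the top, though somewhat stretched, since both of its carbons would become quaternary. The forecaster argued that charge separation would get no help from any surroundings, so the oxygen should keep close to C6 for Coulomb attraction. That should give a compact arrangement with an intermediate distance between oxygen and carbon.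

On the barrier, the forecaster judged that the amide carbonyl would be a poor electrophile, because the nitrogen lone pair is conjugated with it and this conjugation would be given up. The forecaster thought that closures of this forbidden kind should cost a lot. It reasoned that the donor polarity would take something off and that the lost amide conjugation would put it back. The forecaster also assumed that the product would have given up the conjugation of both partners. It concluded that the step should cost energy or come out about even, and that the transition state should therefore be late.

That is the forecast. I turn to the calculation.

The energies are electronic energies at B3LYP-D3/TZVP in the gas phase, each side as the set optimised it, each molecule on its own: the energies and the saddle point come from the RGD1 data set, which assigned the saddle point to this reaction with a trained classifier and reports no path followed from it at a DFT level. Ours are the bond orders (Wiberg, IAO basis) and the IAO charges, at B3LYP-D3(BJ)/def2-SVP on the set's geometries.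

I take the geometry of the four-atom ring of reacting atoms. The carbon-carbon contact comes out as a C9-C3 distance of 1.68 Å at the transition state. On that length, the forecast of 1.65 Å for C9-C3 came out 0.03 Å too short, which counts as a hit. Next I look at the other corner, where the optimised structure has an O4-C6 distance of 2.39 Å. The forecast of 2.20 Å for O4-C6 came out 0.19 Å too short.

Distances alone are one view. I want bond orders too. For the two new bonds, the bond order of O4-C6 at the transition state, 0.12, is smaller than that of C9-C3, 0.76. The two former double bonds appear as C6-C3 with a bond order of 1.02 at the transition state and C9-O4 with a bond order of 1.21.

How far has each new bond come? In shares of the change, C9-C3 has made 82% of its change in bond order, and O4-C6 has made 13% of its change in bond order. I put the two on one scale: the two forming bonds have made 48% of their change in bond order on average. As to where the saddle point stands between the two sides, the blind forecast that the transition state would be late does not hold: this is a central transition state.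

Now the energies. The step has a reaction energy of 12.4 kcal/mol. The way back has a reverse barrier above the product that comes to 29.5 kcal/mol. The forward climb is a barrier of 41.9 kcal/mol above the separate reactants. For this height, the blind forecast of 42.0 kcal/mol for the barrier came out 0.1 kcal/mol too high, which counts as a hit.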